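A: The forecaster saw the structures, the bonds that change, the level, the medium and the question, and it saw no number of the calculation. The reaction as drawn is `C/[CH:7]=[C:9](N)\[C:8](C)=[C:2](/C)N>>C[CH:7]1[C:9](N)=[C:8](C)[C:2]1(C)N`.

B: Read me the drawing, atom by atom.

A: The open chain runs C7, C9, C8, C2, with double bonds at both ends of it. Amino groups sit on C9 and C2, and methyl groups sit on C7, C8 and C2. The new bond C2-C7 forms between the chain ends, so a ring of four carbons closes. C9-C8 rises to a double bond, while C9-C7 and C8-C2 each drop to a single bond.

B: What kind of step did the forecaster think this was?

A: The forecaster reasoned that this would be a four-electron electrocyclic closure of a diene. It assumed the closure of the bare parent diene as its yardstick.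

B: Which way should the substituents push the barrier against that yardstick?

A: The forecaster argued that the two amino groups would raise the occupied pi levels and soften the pi bonds. It concluded that this would make the reorganisation a little cheaper. The forecaster thought the nearly complete substitution would burden the open starting form more than the compact cyclic saddle point, and that this would trim the barrier further. Weighing these, it expected a barrier somewhat below that of the parent closure, and it guessed a definite figure for it.

B: And the look of the saddle point?

A: The forecaster reasoned that trading pi bonds for a four-membered ring would be uphill. It thought the saddle point should therefore lean toward the product side. The forecaster judged that C2-C7 would still be longer than a single bond there, and it concluded that the saddle point would be central. It also guessed a definite length for that bond.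

B: Then let us go to the calculation. What does the path look like?

A: What follows is electronic energy at ωB97M-V/def2-TZVP on geometries from B3LYP-D3(BJ)/def2-SVP in the gas phase wherever nothing else is named, with each barrier counted from the minimum at the reactant end of the path. The path runs in one stage. The structure at the top of the path has a single imaginary frequency of 336i cm-1.

B: How high is the climb?

A: On the geometries optimised at B3LYP-D3(BJ)/def2-SVP, the saddle point's and those of the minima on both sides, the barrier in electronic energy above the minimum at the reactant end of the path in the gas phase comes to 34.5 kcal/mol at B3LYP-D3(BJ)/def2-SVP, 38.8 kcal/mol at M06-2X/def2-TZVP and 37.4 kcal/mol at ωB97M-V/def2-TZVP. The blind forecast of 37.0 kcal/mol for the barrier in electronic energy above the minimum at the reactant end of the path at ωB97M-V/def2-TZVP//B3LYP-D3(BJ)/def2-SVP in the gas phase came out 0.4 kcal/mol too low, which counts as a hit.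

B: What separates the two ends of the path?

A: The ring closure comes with a 4.5 kcal/mol reaction energy in electronic energy between the minima at the two ends of the path at ωB97M-V/def2-TZVP//B3LYP-D3(BJ)/def2-SVP in the gas phase.

B: Now the new bond. Where does it end up, and where does it stand at the top?

A: The finished ring has C2-C7 at 1.60 Å at the product end of the path. The computed geometry at the crest has C2-C7 at 2.27 Å at the transition state. The forecast of 2.15 Å for C2-C7 came out 0.12 Å too short, which counts as a hit.

B: What about the two carbons that join? Do their charges move?

A: Bond orders are Wiberg bond orders in the IAO basis and charges are IAO charges, at B3LYP-D3(BJ)/def2-SVP. Computed values place C7 with a charge of -0.23 e at the reactant end of the path beside C7 with a charge of -0.24 e at the transition state. The other chain end has C2 with a charge of 0.13 e at the reactant end of the path beside C2 with a charge of 0.17 e at the transition state.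

B: How far have the bonds come at the crest?

A: C2-C7 has covered 43% of the way to its product bond order, with C2-C7 with a bond order of 0.41. Along the chain stand C9-C7 with a bond order of 1.27, C9-C8 with a bond order of 1.45 and C8-C2 with a bond order of 1.21. The blind forecast that the transition state would be central holds: the saddle point is central.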